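Bonds to make in `CC[CH:4]=[N+:7]=[N-:2].C[C:8]#[C:9]c1ccco1>>CC[C@@H:4]1[N:7]=[N:2][C:8](C)=[C:9]1c1ccco1`: C4-C9 and N2-C8, two new bonds. No bond breaks outright as drawn. C4-N7 drops to a single bond, and C9-C8 is drawn triple on the left and double on the right. Reading the atoms: C4 is the diazo carbon, carrying the ethyl group and one hydrogen; N7 is the central nitrogen and N2 the terminal one. C8 carries the methyl group and C9 the furan ring. In the product, C4, N7, N2, C8 and C9 make up a five-membered ring. As drawn, from left to right, this step is a 1,3-dipolar cycloaddition of a diazo compound to an alkyne.

Where the structures come from: the saddle point and the minima on both sides were optimised at B3LYP-D3(BJ)/def2-SVP in the gas phase, and every other level in these notes is a single point on those structures. At the saddle point the reacting atoms form a ring of five atoms. Open questions for later me: how high is this barrier, how far does the number differ from level to level, and how much energy does the step release at each level?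

Unless something else is named, barriers are counted from the separated molecules and given in electronic energy, in the gas phase, at B3LYP-D3(BJ)/def2-SVP. For the saddle point, the calculation gives a barrier that comes to 9.2 kcal/mol above the separated molecules, in electronic energy at B3LYP-D3(BJ)/def2-SVP in the gas phase. The next single point brings a barrier that comes to 12.2 kcal/mol above the separated molecules, in electronic energy at B3LYP-D3(BJ)/def2-TZVP//B3LYP-D3(BJ)/def2-SVP in the gas phase. Another functional on that basis set brings a barrier that comes to 11.2 kcal/mol above the separated molecules, in electronic energy at PBE0-D3(BJ)/def2-TZVP//B3LYP-D3(BJ)/def2-SVP in the gas phase. One functional with two basis sets comes next, with a barrier that comes to 10.6 kcal/mol above the separated molecules, in electronic energy at M06-2X/6-31G(d)//B3LYP-D3(BJ)/def2-SVP in the gas phase and then a barrier that comes to 11.9 kcal/mol above the separated molecules, in electronic energy at M06-2X/6-311+G(d,p)//B3LYP-D3(BJ)/def2-SVP in the gas phase. The remaining level has a barrier that comes to 13.2 kcal/mol above the separated molecules, in electronic energy at ωB97X-D/6-311+G(d,p)//B3LYP-D3(BJ)/def2-SVP in the gas phase.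

Now the product end of the path. The optimisation level has a reaction energy that comes to -59.5 kcal/mol between the separate, relaxed molecules of the two sides, in electronic energy at B3LYP-D3(BJ)/def2-SVP in the gas phase. In the same order of levels, the single points give a reaction energy that comes to -53.9 kcal/mol between the separate, relaxed molecules of the two sides, in electronic energy at B3LYP-D3(BJ)/def2-TZVP//B3LYP-D3(BJ)/def2-SVP in the gas phase and a reaction energy that comes to -63.8 kcal/mol between the separate, relaxed molecules of the two sides, in electronic energy at PBE0-D3(BJ)/def2-TZVP//B3LYP-D3(BJ)/def2-SVP in the gas phase. Then come a reaction energy that comes to -64.3 kcal/mol between the separate, relaxed molecules of the two sides, in electronic energy at M06-2X/6-31G(d)//B3LYP-D3(BJ)/def2-SVP in the gas phase and a reaction energy that comes to -59.5 kcal/mol between the separate, relaxed molecules of the two sides, in electronic energy at M06-2X/6-311+G(d,p)//B3LYP-D3(BJ)/def2-SVP in the gas phase. The list closes with a reaction energy that comes to -62.4 kcal/mol between the separate, relaxed molecules of the two sides, in electronic energy at ωB97X-D/6-311+G(d,p)//B3LYP-D3(BJ)/def2-SVP in the gas phase.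

Back to the barrier, for the shifts against the level of the optimisation, in the same order. To begin, going from B3LYP-D3(BJ)/def2-SVP to B3LYP-D3(BJ)/def2-TZVP//B3LYP-D3(BJ)/def2-SVP, in electronic energy in the gas phase, raises the barrier, counted from the separated molecules, by 3.0 kcal/mol. With the other functional on that basis set, going from B3LYP-D3(BJ)/def2-SVP to PBE0-D3(BJ)/def2-TZVP//B3LYP-D3(BJ)/def2-SVP, in electronic energy in the gas phase, raises the barrier, counted from the separated molecules, by 2.0 kcal/mol. For the pair that shares one functional, going from B3LYP-D3(BJ)/def2-SVP to M06-2X/6-31G(d)//B3LYP-D3(BJ)/def2-SVP, in electronic energy in the gas phase, raises the barrier, counted from the separated molecules, by 1.4 kcal/mol, and going from B3LYP-D3(BJ)/def2-SVP to M06-2X/6-311+G(d,p)//B3LYP-D3(BJ)/def2-SVP, in electronic energy in the gas phase, raises the barrier, counted from the separated molecules, by 2.7 kcal/mol. Lastly, going from B3LYP-D3(BJ)/def2-SVP to ωB97X-D/6-311+G(d,p)//B3LYP-D3(BJ)/def2-SVP, in electronic energy in the gas phase, raises the barrier, counted from the separated molecules, by 4.0 kcal/mol.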